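`c1cc[c:7]([N+:8]#[C-:5])c(C2CCCC2)c1`

Which bonds have to be made and which broken among C5, C7 and N8? Read them off the reaction as drawn: `c1cc[c:7]([N+:8]#[C-:5])c(C2CCCC2)c1>>c1cc[c:7]([C:5]#[N:8])c(C2CCCC2)c1`. As drawn, from left to right, this step is a rearrangement of an isocyanide to a nitrile.

Start on the left, with `[C-:5]#[N+:8][c:7]1ccccc1C1CCCC1`. What is C7? It is a carbon of the benzene ring, and in the reactant it carries N8. N8 has a formal positive charge and is joined by a triple bond to C5, which has a formal negative charge. The chain therefore runs C7, N8, C5, with N8 in the middle and C5 at the outer end.

Now the right side, `[N:8]#[C:5][c:7]1ccccc1C1CCCC1`. The same ring carbon, C7, carries C5 here, C5 is joined by a triple bond to N8, and N8 stands at the outer end. In this structure neither atom has a formal charge. Count the atoms on both sides and you find the same set: nothing enters, nothing departs, and the two molecules are isomers.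

So what changes? C7-C5 forms, a new bond from the ring carbon to the carbon of the group. C7-N8 breaks. That makes one bond formed and one broken. And the connection between N8 and C5? It is drawn as a triple bond on both sides, so the drawing shows no change there. The two atoms of the group simply trade places on C7.

What else sits at or beside the reacting atoms? Look at the ring carbon next to C7. It bears a cyclopentyl group, attached through one of that group's carbons. The cyclopentyl ring has five members, all carbon, and the benzene ring has six. The remaining four carbons of the benzene ring each carry a hydrogen. In the reactant, C5 bears nothing except N8. In the product, N8 bears nothing except C5. The cyclopentyl group is drawn the same on both sides, and none of its bonds is among those that change.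

Energies are electronic, at B3LYP-D3(BJ)/def2-SVP in the gas phase, counted from the minimum at the reactant end of the path; how far a bond has come means the share made of its change in Wiberg bond order between the path's two ends. This step's barrier is 41.4 kcal/mol and its reaction energy -19.5 kcal/mol. At the saddle point C7-C5 measures 1.64 Å (bond order 0.69) and C7-N8 measures 1.79 Å (bond order 0.45). The 195 steps of its class, computed alike, have a median of 61% for how far the two forming and breaking bonds have come at the saddle point, and eight of ten lie between 53% and 62%; here it is 61% on the mean: this step lies at that median. Three classes, computed alike and ordered by their median reaction energies, each with that median and, behind it, the median of how far the bonds have come at its saddle points: 158 steps of the kind a 1,3-dipolar cycloaddition of an azimine to an alkyne: -51.5 kcal/mol, 30%; this step's own class, 195 steps: -19.3 kcal/mol, 61%; 143 steps of the kind a [2+2] cycloreversion of a beta-lactone to a ketene and a carbonyl compound: +25.4 kcal/mol, 62%. Eight of ten or more of the steps of this step's class keep within 8 points of its median; allow for as much on a next step of the class.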